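The groups on and next to the reacting atoms can be read straight off the drawing: `C/[CH:3]=[C:7](/C(=[OH+])[CH:1]=[CH2:5])C(F)(F)F>>C[C@@H:3]1[CH2:5][CH+:1]C(O)=[C:7]1C(F)(F)F`. As drawn, from left to right, this step is a Nazarov cyclisation. The reactant is a single open-chain cation, with the positive charge drawn on oxygen. At its centre is a carbon that has no label; it holds that oxygen through a double bond, and the oxygen also carries one hydrogen. Two arms leave this central carbon, each with a carbon-carbon double bond. One arm is a plain vinyl group: C1 is its inner carbon, with one hydrogen, and C5 is its methylene end. On the other arm, C7 sits next to the central carbon and carries the trifluoromethyl group. C7 is doubly bonded to C3, and C3 carries a methyl group and one hydrogen. The two ends of the arms are therefore C5, with two hydrogens, and C3, with the methyl group. Counting along the chain from C5 through C1, the central carbon and C7 to C3 gives five carbons, so joining the ends closes a five-membered ring. One bond forms: C5-C3. C5-C1 drops to a single bond, and C7-C3 drops to a single bond. The product, `C[C@@H:3]1[CH2:5][CH+:1]C(O)=[C:7]1C(F)(F)F`, has the new carbocycle, with C3 now a ring carbon drawn as a stereocentre. The positive charge is drawn on C1, the oxygen is a neutral hydroxyl group, and the ring's one double bond joins the hydroxyl-bearing carbon to the carbon with the trifluoromethyl group. On geometries from B3LYP-D3(BJ)/def2-SVP throughout: electronic energies in the gas phase, with barriers from the reactant at its lowest located minimum. This step's barrier is 22.1 kcal/mol at B3LYP/def2-SVP and 20.9 kcal/mol at B3LYP-D3(BJ)/def2-SVP: it moves by -1.2 kcal/mol. In its class, 130 steps computed alike, the same change comes to -1.5 kcal/mol in the median and to between -2.3 kcal/mol and -0.6 kcal/mol in eight of ten: this step lies inside that span. Add the class's median to a barrier at B3LYP/def2-SVP: in eight of ten or more of these steps the sum lay within 0.9 kcal/mol of the barrier at B3LYP-D3(BJ)/def2-SVP; on a next step of the class allow for as much. On this step itself 22.1 kcal/mol with the median added gives 20.6 kcal/mol, 0.3 kcal/mol from the 20.9 kcal/mol at B3LYP-D3(BJ)/def2-SVP: within that allowance; taken as it is, the barrier at B3LYP/def2-SVP misses that at B3LYP-D3(BJ)/def2-SVP by 1.2 kcal/mol; this step is one of the 130 steps counted.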